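The ring of six atoms in which the bonds change belongs to this step: `C1COC([C:9]#[C:6][CH2:4][B:3]2OCCO2)O1.[CH2:8]=[O:2]>>C1COC([C:9](=[C:6]=[CH2:4])[CH2:8][O:2][B:3]2OCCO2)O1`. As drawn, from left to right, this step is a propargylboration of an aldehyde, in which the far end of the triple bond takes the carbonyl carbon over a ring of six. That ring takes in B3, C4, C6 and C9 of the first molecule and C8 and O2 of the second. The first molecule is a boronic ester: the methylene carbon C4 bears boron B3, which belongs to a dioxaborolane ring, and C4 is attached to the alkyne carbon C6. The triple bond C9-C6 ends at C9, which carries a dioxolane ring through that ring's acetal carbon. The second molecule is formaldehyde, whose carbonyl carbon C8 bears two hydrogens and whose oxygen O2 bears nothing further. The product side holds one molecule, an allene with a methylene end at C4 and, at its other end, C9 bearing the dioxolane ring and a methylene group, C8, bonded to O2, itself bonded to B3. Two bonds are new there: C9-C8 links the carbonyl carbon to the alkyne end, and B3-O2 links boron to the carbonyl oxygen. One bond is gone: C4-B3 breaks. C6-C4 rises to a double bond, C9-C6, triple on the left, is double on the right, and O2-C8 drops to a single bond. Boron holds three oxygens on the product side, as a borate ester, where the reactant has two oxygens and C4. Both reaction energies are differences between the separate, relaxed molecules of the two sides, product side less reactant side; the class is one in which two molecules become one; the level is B3LYP-D3(BJ)/def2-SVP in the gas phase, for geometries and harmonic frequencies too; each species counts as an ideal gas at 1 atm, 298.15 K; what is called the entropy term is minus the temperature times the change of entropy: plus where entropy is lost, minus where it is gained. The electronic reaction energy of this step, -52.0 kcal/mol, becomes -35.2 kcal/mol in free energy: the correction amounts to +16.8 kcal/mol. Two molecules end as one, so free motion has turned into vibration: the entropy term alone comes to +13.7 kcal/mol; the remaining +3.1 kcal/mol of the correction comes from zero-point energy and thermal enthalpy. Whatever the class, over 30,148 computed steps in which two molecules become one, the largest with 28 non-hydrogen atoms, the corrections centre on a median of +18.1 kcal/mol, with four in five between +16.0 kcal/mol and +19.8 kcal/mol; without a class to go by, the rule by the count of molecules gives the estimate: the electronic reaction energy plus 18.1 kcal/mol, with a margin of 2.1 kcal/mol. That count is mostly of cycloadditions, though, and a whole class of any kind can lie outside its margin, often at about 15 kcal/mol. In this class by itself 48 steps are counted: a median correction of +16.4 kcal/mol, with four in five from +14.9 kcal/mol to +17.6 kcal/mol; this step lies inside that range. On a further step of the class the estimate of the reaction energy in free energy is its electronic reaction energy plus 16.4 kcal/mol, with a margin of 1.5 kcal/mol, that range's farthest reach from its median, which covers at least four in five of the counted steps; it is the correction's spread that the margin measures: how accurate the reaction energy is at this level is another matter. This step by the count of molecules: -33.9 kcal/mol, against -35.2 kcal/mol from the calculation, a gap of 1.3 kcal/mol, inside the count's margin of 2.1 kcal/mol. By the class's rule the estimate is -52.0 kcal/mol plus 16.4 kcal/mol, or -35.6 kcal/mol: a gap of 0.4 kcal/mol to the computed -35.2 kcal/mol, inside that rule's margin of 1.5 kcal/mol; the nearer estimate is the class's.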